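`C[C:9](=[CH2:7])[CH3:3].[NH:2]=[CH2:4]`

Start with what sits around the reacting atoms. In `[CH2:7]=[C:9](C)[CH3:3]` the central carbon C9 carries a methylene end C7, a methyl group C3 that holds H3, and a second methyl group that takes no part. The other partner, `C=N`, is as plain as it can be drawn: C4 bears two hydrogens, N2 bears one, and nothing else hangs on either atom. The product is `[CH2:3]=[C:9](C)[CH2:7][CH2:4][NH2:2]`.

Going from one drawing to the other, C4-C7 forms, N2-H3 forms and C3-H3 breaks. C9-C7 drops to a single bond, C3-C9 rises to a double bond, and C4-N2 drops to a single bond. The six atoms H3, C3, C9, C7, C4 and N2 make up a ring at the transition state.

The forecaster reasoned that such a ring of shifting bonds should pass through one saddle point with no intermediate. It thought that the methyl groups on C9 would help by steadying positive character there as C7 bonds to C4. The forecaster judged that an imine with no withdrawing group would be a poor taker of carbon and hydrogen alike, so it expected a demanding climb. For the hydrogen, the forecaster argued that the old bond to C3 would have to loosen before the new bond to N2 could set in, since the hydrogen would have a gap to cross. It expected the transition state to lie roughly midway.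

Two conventions are needed to follow the path: the bond orders are of Wiberg's kind, in the IAO basis and the charges are IAO charges, and what follows is electronic energy at B3LYP-D3(BJ)/def2-SVP in the gas phase wherever nothing else is named, with each barrier counted from the complex of the two partners.

On the way up, the thing to look at is where H3 stands between C3 and N2 and how close C7 has come to C4: at 26% of the stretch of the path in which the bonds change the electronic energy at B3LYP-D3(BJ)/def2-SVP in the gas phase is 15.0 kcal/mol above the complex of the two partners, with C4-C7 at 2.36 Å (bond order 0.13), N2-H3 at 1.77 Å (0.11), C3-H3 at 1.13 Å (0.82).

How high is the top? The calculation gives a 26.1 kcal/mol barrier in electronic energy above the complex of the two partners at B3LYP-D3(BJ)/def2-SVP in the gas phase. On the same geometry the second method gives a 32.2 kcal/mol barrier in electronic energy above the complex of the two partners at ωB97M-V/def2-TZVP//B3LYP-D3(BJ)/def2-SVP in the gas phase. On the height, the blind forecast of 33.0 kcal/mol for the barrier in electronic energy above the complex of the two partners at B3LYP-D3(BJ)/def2-SVP in the gas phase came out 6.9 kcal/mol too high.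

Where does the top lie? The calculation finds that the transition state comes at 50% of the stretch of the path in which the bonds change. On its position, the blind forecast that the transition state would be central holds: judged by how far the bond changes have come, the transition state is central.

What of the hydrogen at that point? The bond orders say that at the transition state, C3-H3 and N2-H3 are about equally far along. On the sequence, the blind forecast that C3-H3 would change before N2-H3 along the path stays open: the calculation does not settle it.

Past the top, look again at the same three contacts, now asking which atom holds H3 and what separates C4 from C7: at 76% of the stretch of the path in which the bonds change the electronic energy at B3LYP-D3(BJ)/def2-SVP in the gas phase is 10.3 kcal/mol above the complex of the two partners, with C4-C7 at 1.97 Å (bond order 0.74), N2-H3 at 1.05 Å (0.83), C3-H3 at 1.85 Å (0.08).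

As for the shape of the whole path, the blind forecast that the path would run in one stage holds: the path has a single stage.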